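Notes to self on the ring contraction of `C=[C:2]1C[C:6](C)=[C:1](N)[NH:3]1` to `[H]/N=C(\N)C1(C)CC1=C`, forecast against calculation.

The forecaster pictured the step as one carbon handed across a three-atom frame. As drawn, C2 is the ring carbon that bears the exocyclic methylene group, and it is bonded to N3. N3 is bonded to C1, which carries the amino group, and C1 is doubly bonded to C6, which carries the methyl group. In the step N3-C2 breaks and C2-C6 forms. In the drawings N3-C1 rises to a double bond and C1-C6 drops to a single bond. The five-membered ring of the starting compound is gone in the product, and a three-membered ring with the methylene group still on C2 stands in its place, with the open amidine group hanging from C6.

Now the reasoning toward the guesses. The forecaster mistakenly thought that the methylene group on C2 would spread whatever electron deficiency or radical character develops there as the bond to nitrogen lengthens, and that this should make the cleavage cheaper; in fact C2 is vinylic, and the orbital left by the cleavage is orthogonal to the exocyclic π bond. The forecaster reasoned that the frame of N3, C1 and C6, helped by the amino group, could take up the complementary electron density. Against that, it reasoned that C2 would have to swing from one end of the frame to the other through a tight arrangement. The forecaster judged a suprafacial shift of this kind to be electronically disfavoured, so it expected the barrier to be high. On the energy balance, the forecaster argued that trading a five-membered ring with a conjugated enediamine for a three-membered ring should cost energy. From that it expected a late transition state. The forming bond should then already be fairly short, and the breaking bond was expected to be stretched beyond a normal single bond. Of the two, the forecaster expected the forming bond to be the slightly shorter one.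

On to the calculation, geometry before energy. The reacting atoms C2, N3, C1 and C6 form a ring of four atoms at the saddle point. The new bond to look at is C2-C6, and the optimised saddle point has C2-C6 measuring 1.87 Å at the transition state. For reference, the same bond ends as C2-C6 measuring 1.48 Å at the product end of the path. The blind forecast of 2.05 Å for C2-C6 at the transition state came out 0.18 Å too long. The bond to nitrogen starts as N3-C2 measuring 1.40 Å at the reactant end of the path, and the saddle point shows N3-C2 measuring 1.98 Å at the transition state. On that distance, the forecast of 2.15 Å for N3-C2 came out 0.17 Å too long.

How far have the bonds come? A convention to keep in mind: bond orders are Wiberg bond orders in the IAO basis and charges are IAO charges, at B3LYP-D3(BJ)/def2-SVP. The two bonds of the frame appear as N3-C1 with a bond order of 1.46 at the transition state and C1-C6 with a bond order of 1.19. For the bonds made and broken, the two forming and breaking bonds have made 58% of their change in bond order on average. The calculation also finds a synchronicity of 0.93 at the transition state, and along the path the bonds change in one stage. Where the saddle point lies on the path: the blind forecast that the transition state would be late does not hold: the saddle point is central.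

The energies come next. For these, what follows is electronic energy at M06-2X/def2-TZVP on geometries from B3LYP-D3(BJ)/def2-SVP in the gas phase wherever nothing else is named, with each barrier counted from the minimum at the reactant end of the path. The balance between the two ends is a reaction energy of 22.7 kcal/mol in electronic energy between the minima at the two ends of the path at M06-2X/def2-TZVP//B3LYP-D3(BJ)/def2-SVP in the gas phase. The climb to the four-atom ring comes out as a barrier in electronic energy above the minimum at the reactant end of the path at M06-2X/def2-TZVP//B3LYP-D3(BJ)/def2-SVP in the gas phase that comes to 78.1 kcal/mol. The blind forecast of 41.0 kcal/mol for the barrier in electronic energy above the minimum at the reactant end of the path at M06-2X/def2-TZVP//B3LYP-D3(BJ)/def2-SVP in the gas phase came out 37.1 kcal/mol too low.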